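On seeing `C=[C:3](C=O)/[C:2](C)=[N:5]/O` and `C=[C:3](C=O)/[N+:5](O)=[C-:2]/C` side by side, the forecaster pictured a shift of a carbon substituent across the carbon-nitrogen double bond. As drawn, C3 is the vinyl carbon that carries the aldehyde group, C2 carries the methyl group, and N5 carries the hydroxyl group. The bond C2-C3 breaks and the bond C3-N5 forms, and the product is drawn with a positive formal charge on N5 and a negative one on C2.

The forecaster pictured the transition state as a bridged arrangement with C3 partly bonded to both C2 and N5. It reasoned that the groups would give the shift little help. The migrating carbon with its aldehyde group was thought to be a poor migrating group. The forecaster argued that the hydroxyl group stays on N5, so that no leaving group would drive the shift. Charge would then have to be separated within one molecule, and the forecaster judged the product to be an ylide without stabilisation. The methyl group on C2 was expected to make the carbanion worse still. From all this the forecaster expected a very large barrier for a strongly endothermic step. It inferred that the transition state should lie on the product side. The forming bond was therefore expected to be already rather short, and the breaking bond was expected to be stretched but still present, with the forming bond guessed as the shorter of the two.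

The geometry of the saddle point comes before the energy. In the reactant minimum the optimised structure has a C2-C3 distance of 1.48 Å at the reactant end of the path. At the saddle point the same pair of atoms shows a C2-C3 distance of 1.78 Å at the transition state. For this breaking bond, the forecast of 2.00 Å for C2-C3 is 0.22 Å longer than the calculated value. The new bond can be followed in the same way: the calculation locates a C3-N5 distance of 1.51 Å, against a C3-N5 distance of 1.42 Å at the product end of the path. The blind forecast of 1.85 Å for C3-N5 at the transition state is 0.34 Å longer than the calculated value.

How far each bond has come is a matter of bond orders; bond orders are Wiberg bond orders in the IAO basis and charges are IAO charges, at B3LYP-D3(BJ)/def2-SVP. On that count C3-N5 has made 79% of its change in bond order at the transition state, while C2-C3 has made 58% of its change in bond order. In the mean, the two forming and breaking bonds have made 68% of their change in bond order on average. As to the position of the saddle point along the path, the blind forecast that the transition state would be late holds: the transition state is late.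

There remains the energy, and a convention is needed for it: barriers are counted from the minimum at the reactant end of the path; unless something else is named they are given in electronic energy, in the gas phase, at ωB97M-V/def2-TZVP//B3LYP-D3(BJ)/def2-SVP. The product minimum is reached with a reaction energy of 46.6 kcal/mol in electronic energy between the minima at the two ends of the path at ωB97M-V/def2-TZVP//B3LYP-D3(BJ)/def2-SVP in the gas phase. The climb to the saddle point comes out as a barrier of 74.2 kcal/mol in electronic energy above the minimum at the reactant end of the path at ωB97M-V/def2-TZVP//B3LYP-D3(BJ)/def2-SVP in the gas phase. Set against that figure, the blind forecast of 62.0 kcal/mol for the barrier in electronic energy above the minimum at the reactant end of the path at ωB97M-V/def2-TZVP//B3LYP-D3(BJ)/def2-SVP in the gas phase lies 12.2 kcal/mol under the calculated value.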